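Which bonds have to be made and broken in `CC[C@H:4]([C:5]#[CH:2])[O:3][CH:7]=[CH2:6]>>CC[CH:4]=[C:5]=[CH:2][CH2:6][CH:7]=[O:3]`? C6-C2 has to form and O3-C4 has to break: one new carbon-carbon bond and one lost carbon-oxygen bond.

Where do these atoms stand in the reactant? C4 carries an ethyl group, a hydrogen, the alkyne C5-C2 and the oxygen O3. O3 also carries the vinyl group, whose methylene end is C6, and C2 is the terminal carbon of the alkyne. The two carbons that have to meet, C6 and C2, are the ends of one chain, which runs C6, C7, O3, C4, C5, C2. At the saddle point these reacting atoms form a ring of six atoms, in which C6-C2 is the new bond and O3-C4 the one being lost.

What becomes of the other bonds of the chain? O3 keeps C7 as its one neighbour, and C7-O3 rises to a double bond. C7 is then an aldehyde carbon with its one hydrogen. C6-C7 drops to a single bond, and C6 is then a methylene group between C7 and C2. At the other end, C4-C5 rises to a double bond. C5-C2, a triple bond in the reactant, stands as a double bond in the product. C5 then carries two double bonds and is the middle carbon of an allene.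

What does the count of bonds look like? The reactant has three pi bonds, two in the alkyne and one in the vinyl group. The product `CC[CH:4]=[C:5]=[CH:2][CH2:6][CH:7]=[O:3]` also has three, one in the aldehyde and two in the allene. Every hydrogen stays on its carbon, and the ethyl group stays on C4.

How high is the barrier on the way from the reactant to the product?

No structure was relaxed in a solvent: each number there rests on single points at the gas-phase geometries and is set against the gas phase; energies are electronic, at B3LYP-D3(BJ)/def2-SVP, the barrier counted from the minimum at the reactant end of the path; 0.5 kcal/mol or less counts as about the same. For this rearrangement the calculation gives a barrier of 24.8 kcal/mol in the gas phase. In the conductor-like model acetonitrile raises the barrier by 0.5 kcal/mol and toluene raises it by 0.3 kcal/mol: both count as about the same as in the gas phase. In SMD acetonitrile raises the barrier by 0.1 kcal/mol and toluene lowers it by 0.5 kcal/mol: both count as about the same as in the gas phase. The two continuum models part most for toluene: SMD gives a barrier 0.8 kcal/mol lower than the conductor-like model.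

By charge is meant the IAO charge. The labelled atoms are the carbons C2, C4, C5, C6 and C7 and the oxygen O3 as drawn, and at them C6-C2 forms, O3-C4 breaks, C7-O3 rises to a double bond, C4-C5 rises to a double bond, C6-C7 drops to a single bond and C5-C2 drops to a double bond. Signs aside, the labelled atoms bear about as much charge at the transition state as at the reactant end of the path. In every 100 steps computed alike whose labelled atoms bear about as much charge, signs aside, at the transition state, acetonitrile in the conductor-like model lowers the barrier in 51, raises it in 16 and leaves it about the same in 33: this step belongs to the 33 with about the same barrier; in SMD acetonitrile leaves this step's barrier about the same.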